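`[N-:1]=[N+:3]=[O:8].CC/[CH:9]=[CH:6]/C`

Student: What happens, bond by bond, when nitrous oxide adds to this alkene?

Tutor: Begin with the ring. Five atoms make it up, and the bonds change inside it: N1, N3 and O8 from one molecule, C9 and C6 from the other. Here is the step as drawn, with those labels on the atoms: `[N-:1]=[N+:3]=[O:8].CC/[CH:9]=[CH:6]/C>>CC[C@H:9]1[O:8][N:3]=[N:1][C@@H:6]1C`.

The step drawn here, read from left to right, is a 1,3-dipolar cycloaddition of nitrous oxide to an alkene.

Read the left side atom by atom. N1, N3 and O8 form a chain with N3 in the middle; N3 carries the positive formal charge and N1 the negative one, and N3 is double-bonded to each neighbour. In the alkene, C9 and C6 share the double bond, C9 carries the ethyl group and C6 the methyl group, and each of the two also holds one hydrogen.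

Now the right side. All five labelled atoms stand in one ring, and the formal charges are gone. O8 is bonded to C9, N1 is bonded to C6, and C9 is still bonded to C6. So two new bonds close the ring: O8-C9 and N1-C6. C9-C6 drops to a single bond, and O8-N3 drops to a single bond. N1-N3 is drawn double on both sides.

Two conventions hold for everything that comes next. Unless something else is named, barriers are counted from the complex of the two partners and given in electronic energy, in the gas phase, at B3LYP-D3(BJ)/def2-SVP. By bond order is meant the Wiberg bond order in the IAO basis, by charge the IAO charge.

Now follow the atoms along the path, and keep an eye on the pairs O8 with C9 and N1 with C6. 23% of the way along the stretch of the path in which the bonds change, the electronic energy at B3LYP-D3(BJ)/def2-SVP in the gas phase lies 22.7 kcal/mol above the complex of the two partners; O8-C9 measures 2.30 Å (bond order 0.14), N1-C6 measures 2.24 Å (0.19).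

How high is the top of the climb? The calculation gives a barrier of 26.7 kcal/mol at B3LYP-D3(BJ)/def2-SVP in the gas phase, in electronic energy, above the complex of the two partners. Beside it stands a barrier of 30.9 kcal/mol at ωB97M-V/def2-TZVP//B3LYP-D3(BJ)/def2-SVP in the gas phase, in electronic energy, above the complex of the two partners.

Where does the transition state lie? 44% of the stretch of the path in which the bonds change lies before the transition state. Judged by how far the bond changes have come at the transition state, 39% on average (under 40% early, over 60% late), the transition state is early; the per cent of the stretch says where it lies on the way, which is another measure. The path runs in one stage.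

What lengths and bond orders do O8-C9 and N1-C6 have further along the stretch? 95% of the way along the stretch of the path in which the bonds change, the electronic energy at B3LYP-D3(BJ)/def2-SVP in the gas phase lies 0.9 kcal/mol above the complex of the two partners; O8-C9 measures 1.60 Å (bond order 0.82), N1-C6 measures 1.55 Å (0.92).

At 95% of that stretch the path is not yet at its end: the energy there lies 6.7 kcal/mol above the minimum at the product end of the path. The step has a reaction energy of -5.8 kcal/mol at B3LYP-D3(BJ)/def2-SVP in the gas phase, in electronic energy, between the minima at the two ends of the path.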